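`CCCC[C@@:5]1([F:3])[N:1]=[N:9]1`

C5-N1 and C5-N9 are the two bonds that have to break in `CCCC[C@@:5]1([F:3])[N:1]=[N:9]1>>CCCC[C:5][F:3].[N:1]#[N:9]`, and the drawing makes no bond between atoms that were unbonded. As drawn, from left to right, this step is a loss of dinitrogen from a diazirine to a carbene. The reactant, `CCCC[C:5]1([F:3])[N:1]=[N:9]1`, is a three-membered ring of C5, N1 and N9, with a double bond between the two nitrogens, neither of which carries a further group. C5 is the one ring carbon; it is no stereocentre (its stereo mark comes only from the labels on the equivalent nitrogens) and bears two groups outside the ring: F3 and a straight chain of four carbons, a butyl group. The product side holds two separate molecules. One, `[N:1]#[N:9]`, is dinitrogen, made of N1 and N9 alone, and N1-N9, a double bond in the ring, is drawn there as a triple bond. The other, `CCCC[C:5][F:3]`, is the carbene: C5 has two bonds there, one to F3 and one to the butyl chain, and is no stereocentre. By reaction energy is meant the difference between the separate, relaxed molecules of the two sides; all energies are electronic energies in the gas phase; only the level of the energy changes: the geometries are those of B3LYP-D3(BJ)/def2-SVP. This step's reaction energy is 11.1 kcal/mol at B3LYP/def2-SVP and 14.0 kcal/mol at B3LYP-D3(BJ)/def2-SVP: the reaction energy shifts by +2.9 kcal/mol. For this class (107 counted steps), the shift has a median of +3.3 kcal/mol, eight of ten from +2.5 kcal/mol to +4.5 kcal/mol; this step, one of those counted, lies inside that span. Given a further step of the class, the estimate of the reaction energy at B3LYP-D3(BJ)/def2-SVP is the value at B3LYP/def2-SVP plus 3.3 kcal/mol, give or take 1.2 kcal/mol (how far the span above reaches from its median); what the margin covers is the shift's spread among the counted steps, not the error of either level. Worked on this step, 11.1 kcal/mol plus 3.3 kcal/mol makes 14.4 kcal/mol; the calculation at B3LYP-D3(BJ)/def2-SVP has 14.0 kcal/mol, 0.4 kcal/mol away, inside the margin. B3LYP-D3(BJ)/def2-SVP puts this step's reaction energy too high: on the same geometries ωB97M-V/def2-TZVP gives +7.2 kcal/mol.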